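Student: Looking at `CC(=O)c1ccc([C@@H:5]2[CH2:2][C:3](=O)[O:1]2)cc1>>CC(=O)c1ccc([CH:5]=[O:1])cc1.O=[C:3]=[CH2:2]`, which bonds have to be made and broken, and what should I make of the reaction energy of a step like this one?

Tutor: C2-C5 and O1-C3 have to break. The step drawn here, read from left to right, is a [2+2] cycloreversion of a beta-lactone to a ketene and a carbonyl compound. The reactant, `CC(=O)c1ccc([C@@H:5]2[CH2:2][C:3](=O)[O:1]2)cc1`, holds a four-membered lactone ring. Inside that ring, O1 is bonded to C3 and C5, and C2 links C3 to C5. C3 is the carbonyl carbon, with its second oxygen outside the ring. C2 is a methylene carbon. C5 bears one hydrogen and a benzene ring, and it is the one stereocentre of the molecule. On that benzene ring an acetyl group stands para to C5. Two atoms that stand apart in the reactant find no new bond between them on the product side: the changes lie in bonds already present. Two molecules stand on that side. One of them, `CC(=O)c1ccc([CH:5]=[O:1])cc1`, is a benzene ring carrying two carbonyl groups, the acetyl group and an aldehyde group whose carbon is C5 and whose oxygen is O1. C5-O1 rises to a double bond, and the stereocentre at C5 is gone. The other, `[CH2:2]=[C:3]=O`, is ketene, with C2 as its methylene end. C2-C3 rises to a double bond, and C3 also carries a double bond to its oxygen.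

The energies are electronic, in the gas phase; one set of geometries, optimised at B3LYP-D3(BJ)/def2-SVP, serves both levels; each reaction energy is taken between the separate, relaxed molecules of the two sides. This step's reaction energy is 27.1 kcal/mol at B3LYP-D3(BJ)/def2-SVP and 21.9 kcal/mol at B3LYP-D3(BJ)/def2-TZVP, a shift of -5.2 kcal/mol. Within the class, over 167 counted steps, the shift has its median at -5.9 kcal/mol; -7.3 kcal/mol to -5.4 kcal/mol holds eight of ten; this step is among those counted and lies over that span. As to a further step of the class, its reaction energy at B3LYP-D3(BJ)/def2-SVP less 5.9 kcal/mol stands for the one at B3LYP-D3(BJ)/def2-TZVP, allowing 1.4 kcal/mol (how far the span above reaches from its median); the margin tells how well the one level can stand in for the other in this class, not how accurate either is. Applied to this step, the rule turns 27.1 kcal/mol into 21.2 kcal/mol (less 5.9 kcal/mol), against 21.9 kcal/mol at B3LYP-D3(BJ)/def2-TZVP; 0.7 kcal/mol apart, inside the margin; a step beyond the span's end nearer the median can still lie inside the margin, which is the span's longer side.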